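The labelled pyrone `O=c1o[cH:6][cH:8][cH:7][c:9]1F` carries fluorine on C9, next to the carbonyl carbon, and has its ring oxygen on C6. The alkyne `C[C:5]#[C:3]Br` carries bromine on C3 and a methyl group on C5. The reaction as drawn is `O=c1o[cH:6][cH:8][cH:7][c:9]1F.C[C:5]#[C:3]Br>>C[C:5]1=[C:3](Br)[C@@H:6]2OC(=O)[C@@:9]1(F)[CH:7]=[CH:8]2`. The step drawn here, read from left to right, is a Diels-Alder reaction of a 2-pyrone with an alkyne. Two bonds form, C9-C5 and C6-C3. C7-C8 rises to a double bond, and C5-C3 is drawn as a double bond in the product.

The forecaster reasoned that the pyrone should be a reluctant, electron-poor diene. It expected the loss of ring delocalisation to cost energy at the saddle point and in the product. The forecaster expected only mild activation of the alkyne by its bromine and methyl group. The forecaster thought alkynes poorer partners than comparable alkenes because a linear unit must bend. It reasoned that these features should push the barrier up. For the overall change, the forecaster expected a strong release of energy from the two new bonds. It expected the lost pyrone conjugation and the bridged bicyclic frame to eat into that gain.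

For the numbers that follow, barriers are counted from the separated molecules; unless something else is named they are given in electronic energy, in the gas phase, at ωB97M-V/def2-TZVP//B3LYP-D3(BJ)/def2-SVP. The calculation finds a 20.7 kcal/mol barrier in electronic energy above the separated molecules at ωB97M-V/def2-TZVP//B3LYP-D3(BJ)/def2-SVP in the gas phase. On the height of this climb, the blind forecast of 27.0 kcal/mol for the barrier in electronic energy above the separated molecules at ωB97M-V/def2-TZVP//B3LYP-D3(BJ)/def2-SVP in the gas phase was 6.3 kcal/mol too high.

The same saddle point can be quoted in other kinds of energy. The first of these is a 21.4 kcal/mol barrier in electronic energy with zero-point energy above the separated molecules at ωB97M-V/def2-TZVP//B3LYP-D3(BJ)/def2-SVP in the gas phase. The enthalpy of activation is the enthalpy difference between the saddle point and the separated molecules, with vibrational and thermal terms included. For this step it appears as a 20.9 kcal/mol barrier in enthalpy above the separated molecules at ωB97M-V/def2-TZVP//B3LYP-D3(BJ)/def2-SVP in the gas phase. Free energy comes next, as a 33.5 kcal/mol barrier in free energy (harmonic, 1 atm) above the separated molecules at ωB97M-V/def2-TZVP//B3LYP-D3(BJ)/def2-SVP in the gas phase. Going from electronic energy to free energy (harmonic, 1 atm) at B3LYP-D3(BJ)/def2-SVP in the gas phase raises the barrier, counted from the separated molecules, by 12.8 kcal/mol. The treatment of low modes gives a 34.0 kcal/mol barrier in free energy (low modes after Grimme, 1 atm) above the separated molecules at ωB97M-V/def2-TZVP//B3LYP-D3(BJ)/def2-SVP in the gas phase. The other standard state gives a 31.6 kcal/mol barrier in free energy (harmonic, 1 M) above the separated molecules at ωB97M-V/def2-TZVP//B3LYP-D3(BJ)/def2-SVP in the gas phase, and both changes at once give a 32.1 kcal/mol barrier in free energy (low modes after Grimme, 1 M) above the separated molecules at ωB97M-V/def2-TZVP//B3LYP-D3(BJ)/def2-SVP in the gas phase.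

The geometries stay fixed while the method varies: the barrier in electronic energy above the separated molecules in the gas phase, always with the saddle point and the minima on both sides as optimised at B3LYP-D3(BJ)/def2-SVP, comes to 15.7 kcal/mol at B3LYP-D3(BJ)/def2-SVP, 19.1 kcal/mol at B3LYP-D3(BJ)/def2-TZVP, 20.6 kcal/mol at ωB97X-D/def2-SVP and 20.7 kcal/mol at ωB97M-V/def2-TZVP. Two of these steps can be stated singly against the geometry's own level. In electronic energy in the gas phase, the change from B3LYP-D3(BJ)/def2-SVP to B3LYP-D3(BJ)/def2-TZVP//B3LYP-D3(BJ)/def2-SVP raises the barrier, counted from the separated molecules, by 3.4 kcal/mol. Then, for the other functional, in electronic energy in the gas phase, the change from B3LYP-D3(BJ)/def2-SVP to ωB97X-D/def2-SVP//B3LYP-D3(BJ)/def2-SVP raises the barrier, counted from the separated molecules, by 4.9 kcal/mol.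

Continuum solvent models come last. Going from the gas phase to a conductor-like polarizable continuum model of acetonitrile at B3LYP-D3(BJ)/def2-SVP, in electronic energy, raises the barrier, counted from the separated molecules, by 1.6 kcal/mol, and going from the gas phase to the SMD (solvation model based on density) continuum model of acetonitrile at B3LYP-D3(BJ)/def2-SVP, in electronic energy, raises the barrier, counted from the separated molecules, by 1.1 kcal/mol. Then the second solvent: going from the gas phase to a conductor-like polarizable continuum model of toluene at B3LYP-D3(BJ)/def2-SVP, in electronic energy, moves the barrier, counted from the separated molecules, by 0.9 kcal/mol, which counts as about the same, and going from the gas phase to the SMD (solvation model based on density) continuum model of toluene at B3LYP-D3(BJ)/def2-SVP, in electronic energy, moves the barrier, counted from the separated molecules, by 0.7 kcal/mol, which counts as about the same.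

The step leads to the bicyclic lactone `CC1=C(Br)[C@H]2C=C[C@]1(F)C(=O)O2`. The path has a reaction energy in electronic energy between the minima at the two ends of the path at ωB97M-V/def2-TZVP//B3LYP-D3(BJ)/def2-SVP in the gas phase that comes to -39.8 kcal/mol. Its geometry level has a reaction energy in electronic energy between the minima at the two ends of the path at B3LYP-D3(BJ)/def2-SVP in the gas phase that comes to -34.5 kcal/mol. The separate molecules give a reaction energy in electronic energy between the separate, relaxed molecules of the two sides at ωB97M-V/def2-TZVP//B3LYP-D3(BJ)/def2-SVP in the gas phase that comes to -45.7 kcal/mol. The blind forecast of -27.0 kcal/mol for the reaction energy in electronic energy between the separate, relaxed molecules of the two sides at ωB97M-V/def2-TZVP//B3LYP-D3(BJ)/def2-SVP in the gas phase was 18.7 kcal/mol too high.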